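Which bonds have to be made and broken in `C/[CH:1]=[N:6]/[CH:9](C)[CH:3]=O>>C[CH:1](/[N:6]=[CH:9]\C)[CH:3]=O`, and how high is the barrier of that step?

C3-C1 has to be made and C9-C3 has to be broken. In the same step C9-N6 rises to a double bond and C1-N6 drops to a single bond. What is called its class here: steps of two public data sets, computed anew, whose bonds form, break and change in order between the same elements and in the same pattern as this one's.

Start with the reactant. It is an open chain with no ring and no formal charge, and it holds two functional groups, an imine and an aldehyde. The imine double bond joins C1 to N6. Beyond N6, C1 bears a methyl group and one hydrogen. N6 carries no hydrogen, and a single bond links it to C9. C9 is a saturated carbon with four neighbours: N6, a methyl group, one hydrogen and C3. C3 is the carbon of a formyl group, with one hydrogen, a double bond to oxygen and C9 as its one carbon neighbour. Read along the chain, the atoms run C1, N6, C9, with C3 attached at C9.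

The two structures are isomers, so no atom is gained or lost. In the product, the new C3-C1 bond puts the formyl group on C1, which is now a saturated carbon bearing N6, a methyl group, one hydrogen and C3. The imine double bond now joins N6 to C9, and C9 bears a methyl group and one hydrogen. The formyl group keeps its hydrogen and its carbon-oxygen double bond, and every hydrogen stays on its own carbon. At the saddle point the reacting atoms C1, N6, C9 and C3 form a ring of four atoms.

Gas phase, electronic energies, barriers from the minimum at the reactant end of the path; the geometries come from B3LYP-D3(BJ)/def2-SVP. Between B3LYP/def2-SVP and B3LYP-D3(BJ)/def2-SVP this step's barrier moves by -0.8 kcal/mol: from 67.2 kcal/mol to 66.4 kcal/mol. Eight of ten of the 135 steps of its class computed alike show a move between -1.4 kcal/mol and +0.3 kcal/mol, with a median of -0.6 kcal/mol: this step lies inside that span. Add the class's median to a barrier at B3LYP/def2-SVP: in eight of ten or more of these steps the sum lay within 0.9 kcal/mol of the barrier at B3LYP-D3(BJ)/def2-SVP; on a next step of the class allow for as much. For this step the sum is 66.6 kcal/mol and the barrier at B3LYP-D3(BJ)/def2-SVP 66.4 kcal/mol: 0.2 kcal/mol apart, within the allowance; without the median added the miss is 0.8 kcal/mol; this step is itself among the 135 steps counted.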